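A: How high is the barrier for this step?

B: Let us read the step before the energies. `[Pd:3]([C@@H:4](C(OC)=O)[CH2:5]c1cc2n(C)c(n(c(=O)c2cc1)NS(=O)(=O)C)=O)([Br:6])<-[C:2]1N(C(=C(C)N1C)C)C>>[PdH:3]<-1([Br:6])(<-[CH:4](=[CH:5]1c1cc2n(c(=O)n(NS(=O)(=O)C)c(=O)c2cc1)C)C(=O)OC)<-[C:2]1N(C(C)=C(N1C)C)C` An arrow marks a ligand atom that lends electrons to the metal, and neighbouring carbons with arrows are held side-on as one unit. Behind the energies and coordinates stands a neural network potential, OrbMol v2.

A: What sits on the metal at the start?

B: The ligands of Pd3 at the start include a tetramethyl imidazolylidene carbene and bromide. The third group on Pd3 is C4, a carbon bearing a methyl ester. C4-C5 leads on to a carbon bearing H5 and a benzene ring. That benzene ring is fused to a second ring holding two nitrogens and two carbonyls. One of those nitrogens carries a methyl group, the other a nitrogen with a methanesulfonyl group.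

A: What kind of step is this, and which atoms move?

B: As drawn, the step is a beta-hydride elimination at palladium. By the drawing, Pd3-H5 forms, and C5-H5 breaks; C5 joins Pd3 as part of the bound alkene.

A: Does the drawing tell us where H5 sits at the start?

B: The drawing leaves it out, but at the start H5 and C5 are already held by Pd3, an agostic contact.

A: And which groups face each other across the metal?

B: At the start C4 stands across Pd3 from C2, at the end the former H5 from Br6; forms with the ligands rearranged were not computed.

A: How do the ester on C4 and the fused rings on C5 lie in the end?

B: At the end the two groups on the bound alkene stand on opposite sides of the double bond.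

A: Now follow H5 through the three points.

B: In the reactant form C5-H5 is 1.23 Å, at the saddle point 1.65 Å. Pd3-H5 is 1.56 Å at the saddle and 1.54 Å in the product form.

A: What do the alkene carbons do on the metal?

B: Pd3-C5 runs from 2.26 Å in the reactant form to 2.21 Å in the transition structure. Pd3-C4 reads 2.13 Å in the transition state, against 2.05 Å in the reactant form and 2.27 Å in the product form. C4-C5 passes from 1.48 Å in the reactant form to 1.41 Å at the transition state and to 1.36 Å in the product form.

A: And the two ligands left on Pd3?

B: In the reactant form Pd3-Br6 is 2.44 Å, at the transition state 2.49 Å, in the product form 2.54 Å. Pd3-C2 goes from 2.06 Å in the reactant form to 2.03 Å in the transition structure and to 1.99 Å in the product form.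

A: Where do the energies come from?

B: OrbMol v2 aims to copy ωB97M-V/def2-TZVPD, and a small network taught at this level on similar steps corrected its electronic energies. Electronic energies include no zero-point energy, while a hydrogen moves in this step. Energies are gas-phase electronic energy, measured from the starting minimum, save where noted. The step has to cross a 1.8 kcal/mol barrier in electronic energy. The barrier rests on a single initial conformer.

A: And the way back?

B: The second minimum sits 3.4 kcal/mol below the first in electronic energy. One barrier of the step, forward or back, is near the error of the method.

A: What happens in free energy?

B: Thermal terms come from the uncorrected potential. They yield a free energy barrier of 1.1 kcal/mol at 298 K and one atmosphere (low modes after Grimme). In free energy at 298 K, end minus start is -2.3 kcal/mol.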